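`COC(=O)[c:1]1o[cH:6][cH:9][cH:3]1.c1cc(C[CH:4]=[O:5])co1`

The ester group sits on C1 of the furan ring in `COC(=O)[c:1]1o[cH:6][cH:9][cH:3]1`, right next to the ring oxygen, and C3 is the ring carbon on the far side of C1. C6 stands on the other side of that ring oxygen and carries a hydrogen. In the second molecule, `c1cc(C[CH:4]=[O:5])co1`, C4 is the aldehyde carbon and O5 its oxygen, and a methylene group joins C4 to a second furan ring, which takes no part in the drawn change. The whole step as drawn is `COC(=O)[c:1]1o[cH:6][cH:9][cH:3]1.c1cc(C[CH:4]=[O:5])co1>>COC(=O)[C@:1]12O[C@H:6]([CH:9]=[CH:3]1)[O:5][C@H:4]2Cc1ccoc1`.

As drawn, from left to right, this step is a hetero-Diels-Alder reaction of a diene with a heterodienophile.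

Two bonds form, C1-C4 and C6-O5. C4-O5 drops to a single bond, as do C1-C3 and C9-C6, while C3-C9 rises to a double bond. In the product C1 carries the ester group, the old ring oxygen, C3 and C4.

The saddle point and the minima on both sides were optimised at B3LYP-D3(BJ)/def2-SVP, and at the saddle point the reacting atoms form a ring of six atoms, with an exo shape. Two questions are open for anyone planning this step. How high is the saddle point above the two separate molecules, and on which side of them does the product lie? And how far do those numbers differ when the energy of the same structures is taken at other levels?

Unless something else is named, an energy here is an electronic energy at B3LYP-D3(BJ)/def2-SVP in the gas phase and a barrier is counted from the separated molecules. For the saddle point, the calculation gives a 21.9 kcal/mol barrier in electronic energy above the separated molecules at B3LYP-D3(BJ)/def2-SVP in the gas phase. The two sides of the step stand apart by a reaction energy of 5.9 kcal/mol in electronic energy between the separate, relaxed molecules of the two sides at B3LYP-D3(BJ)/def2-SVP in the gas phase.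

Every other level here is a single-point energy on those same optimised structures. Start with the level that keeps the basis set of the optimisation, which yields a 32.8 kcal/mol barrier in electronic energy above the separated molecules at B3LYP/def2-SVP//B3LYP-D3(BJ)/def2-SVP in the gas phase. For the product side, this level has a reaction energy of 17.0 kcal/mol in electronic energy between the separate, relaxed molecules of the two sides at B3LYP/def2-SVP//B3LYP-D3(BJ)/def2-SVP in the gas phase. With B3LYP-D3(BJ)/def2-SVP as the reference, B3LYP/def2-SVP//B3LYP-D3(BJ)/def2-SVP gives a barrier, counted from the separated molecules, that is 10.9 kcal/mol higher, in electronic energy in the gas phase.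

Now exchange the basis set, and the saddle point comes out with a 32.1 kcal/mol barrier in electronic energy above the separated molecules at B3LYP/6-31G(d)//B3LYP-D3(BJ)/def2-SVP in the gas phase. The product side then stands at a reaction energy of 15.7 kcal/mol in electronic energy between the separate, relaxed molecules of the two sides at B3LYP/6-31G(d)//B3LYP-D3(BJ)/def2-SVP in the gas phase. With B3LYP-D3(BJ)/def2-SVP as the reference, B3LYP/6-31G(d)//B3LYP-D3(BJ)/def2-SVP gives a barrier, counted from the separated molecules, that is 10.2 kcal/mol higher, in electronic energy in the gas phase.

Keep that basis set and change to the remaining functional, and the saddle point carries a 19.9 kcal/mol barrier in electronic energy above the separated molecules at M06-2X/6-31G(d)//B3LYP-D3(BJ)/def2-SVP in the gas phase. The product side here comes with a reaction energy of -1.9 kcal/mol in electronic energy between the separate, relaxed molecules of the two sides at M06-2X/6-31G(d)//B3LYP-D3(BJ)/def2-SVP in the gas phase. With B3LYP-D3(BJ)/def2-SVP as the reference, M06-2X/6-31G(d)//B3LYP-D3(BJ)/def2-SVP gives a barrier, counted from the separated molecules, that is 2.0 kcal/mol lower, in electronic energy in the gas phase.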